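In the reactant `C/[N:8]=[N+:7](/[NH-:5])[CH:3]=O` the central nitrogen N7 carries a formal positive charge and three neighbours: N8, which bears a methyl group and is drawn with a double bond to N7; the nitrogen N5, which holds one hydrogen and a formal negative charge; and the formyl carbon C3, itself bonded to a hydrogen and doubly to oxygen. The two charged atoms are thus directly bonded, and the formyl group sits on the positive one. In the product `C/[N:8]=[N:7]/[NH:5][CH:3]=O` both formal charges are gone and the formyl group stands on N5. Two changes in connectivity are needed. N5-C3 forms. C3-N7 breaks. The formyl carbon moves from one nitrogen to its direct neighbour, and at the saddle point the reacting atoms C3, N5 and N7 make up a ring of three atoms.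

The saddle point and the minima on both sides of it were optimised at B3LYP-D3(BJ)/def2-SVP; every other level treated below is a single point on those geometries. Two questions are open. How high is the barrier of this shift of the formyl group? And by how much does the number move when the level is changed? On conventions, unless something else is named, an energy here is an electronic energy at B3LYP-D3(BJ)/def2-SVP in the gas phase, and a barrier is counted from the minimum at the reactant end of the path.

At the geometry's own level the calculation gives an 18.8 kcal/mol barrier in electronic energy above the minimum at the reactant end of the path at B3LYP-D3(BJ)/def2-SVP in the gas phase. Across the whole set of levels, on the geometries optimised at B3LYP-D3(BJ)/def2-SVP, the saddle point's and those of the minima on both sides, the barrier in electronic energy above the minimum at the reactant end of the path in the gas phase comes to 17.9 kcal/mol at B3LYP/def2-SVP, 18.1 kcal/mol at M06-2X/def2-TZVP, 18.3 kcal/mol at ωB97M-V/def2-TZVP and 18.8 kcal/mol at B3LYP-D3(BJ)/def2-SVP.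

The reaction energies deserve separate mention. At the level of the optimisation the calculation gives a reaction energy of -39.3 kcal/mol in electronic energy between the minima at the two ends of the path at B3LYP-D3(BJ)/def2-SVP in the gas phase. For the next level in the sequence it gives a reaction energy of -40.5 kcal/mol in electronic energy between the minima at the two ends of the path at B3LYP/def2-SVP//B3LYP-D3(BJ)/def2-SVP in the gas phase. The second functional yields a reaction energy of -41.1 kcal/mol in electronic energy between the minima at the two ends of the path at M06-2X/def2-TZVP//B3LYP-D3(BJ)/def2-SVP in the gas phase. The third yields a reaction energy of -41.5 kcal/mol in electronic energy between the minima at the two ends of the path at ωB97M-V/def2-TZVP//B3LYP-D3(BJ)/def2-SVP in the gas phase.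

What remains is the displacement of the barrier against the level of the optimisation, taken in the same sequence. According to the calculation, going from B3LYP-D3(BJ)/def2-SVP to B3LYP/def2-SVP//B3LYP-D3(BJ)/def2-SVP, in electronic energy in the gas phase, moves the barrier, counted from the minimum at the reactant end of the path, by 0.9 kcal/mol, which counts as about the same. For the next functional, going from B3LYP-D3(BJ)/def2-SVP to M06-2X/def2-TZVP//B3LYP-D3(BJ)/def2-SVP, in electronic energy in the gas phase, moves the barrier, counted from the minimum at the reactant end of the path, by 0.7 kcal/mol, which counts as about the same. Finally, going from B3LYP-D3(BJ)/def2-SVP to ωB97M-V/def2-TZVP//B3LYP-D3(BJ)/def2-SVP, in electronic energy in the gas phase, moves the barrier, counted from the minimum at the reactant end of the path, by 0.5 kcal/mol, which counts as about the same.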